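`CS(=O)(=O)[N:2]=[N+:9]=[N-:1].COC[C:3](C(=O)OC)=[CH2:6]`

N2-C3 and N1-C6 are the two new bonds I have to make in `CS(=O)(=O)[N:2]=[N+:9]=[N-:1].COC[C:3](C(=O)OC)=[CH2:6]>>COC[C@:3]1(C(=O)OC)[N:2](S(C)(=O)=O)[N:9]=[N:1][CH2:6]1`. No bond breaks outright. N2-N9 drops to a single bond. C3-C6 drops to a single bond. I check the atoms. N2 carries the methylsulfonyl group. C3 carries the ester group and the methoxymethyl group. C6 is a methylene end. N1 is the other end of the azide chain, and N9 is its centre. The step drawn here, read from left to right, is a 1,3-dipolar cycloaddition of an azide to an alkene. At the saddle point the reacting atoms form a ring of five atoms.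

I take the saddle point and the minima on both sides as optimised at B3LYP-D3(BJ)/def2-SVP. Every other level here is a single point on those same structures. Two things are open. What does each other level do to the barrier? What barrier stands at each level?

I fix the convention before any number: unless something else is named, an energy here is an electronic energy at B3LYP-D3(BJ)/def2-SVP in the gas phase, and a barrier is counted from the separated molecules.

Shifts come next. I change the basis set alone. Set against B3LYP-D3(BJ)/def2-SVP, B3LYP-D3(BJ)/def2-TZVP//B3LYP-D3(BJ)/def2-SVP raises the barrier, counted from the separated molecules, by 7.0 kcal/mol, both in electronic energy in the gas phase. Now I change the functional and keep the basis set of the geometry. Set against B3LYP-D3(BJ)/def2-SVP, PBE0-D3(BJ)/def2-SVP//B3LYP-D3(BJ)/def2-SVP moves the barrier, counted from the separated molecules, by 0.8 kcal/mol, which counts as about the same, both in electronic energy in the gas phase. That same functional now gets the basis set from my opening move. Set against B3LYP-D3(BJ)/def2-SVP, PBE0-D3(BJ)/def2-TZVP//B3LYP-D3(BJ)/def2-SVP raises the barrier, counted from the separated molecules, by 7.0 kcal/mol, both in electronic energy in the gas phase. Two further levels remain, each with that same basis set. Set against B3LYP-D3(BJ)/def2-SVP, M06-2X/def2-TZVP//B3LYP-D3(BJ)/def2-SVP raises the barrier, counted from the separated molecules, by 12.5 kcal/mol, both in electronic energy in the gas phase. One level is left. Set against B3LYP-D3(BJ)/def2-SVP, ωB97X-D/def2-TZVP//B3LYP-D3(BJ)/def2-SVP raises the barrier, counted from the separated molecules, by 12.3 kcal/mol, both in electronic energy in the gas phase.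

Now the barriers, in the same order. The calculation starts me at a 7.1 kcal/mol barrier in electronic energy above the separated molecules at B3LYP-D3(BJ)/def2-SVP in the gas phase. Then comes a 14.0 kcal/mol barrier in electronic energy above the separated molecules at B3LYP-D3(BJ)/def2-TZVP//B3LYP-D3(BJ)/def2-SVP in the gas phase. The third entry is a 7.9 kcal/mol barrier in electronic energy above the separated molecules at PBE0-D3(BJ)/def2-SVP//B3LYP-D3(BJ)/def2-SVP in the gas phase. Beside it stands a 14.1 kcal/mol barrier in electronic energy above the separated molecules at PBE0-D3(BJ)/def2-TZVP//B3LYP-D3(BJ)/def2-SVP in the gas phase. The fifth entry is a 19.6 kcal/mol barrier in electronic energy above the separated molecules at M06-2X/def2-TZVP//B3LYP-D3(BJ)/def2-SVP in the gas phase. I close the list with a 19.3 kcal/mol barrier in electronic energy above the separated molecules at ωB97X-D/def2-TZVP//B3LYP-D3(BJ)/def2-SVP in the gas phase.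

One question remains. What does the whole step come to, from the two reactants to the ring of the product? I keep the same order. The ring product comes with a reaction energy of -30.8 kcal/mol in electronic energy between the separate, relaxed molecules of the two sides at B3LYP-D3(BJ)/def2-SVP in the gas phase. Then comes a reaction energy of -19.9 kcal/mol in electronic energy between the separate, relaxed molecules of the two sides at B3LYP-D3(BJ)/def2-TZVP//B3LYP-D3(BJ)/def2-SVP in the gas phase. The third entry is a reaction energy of -37.8 kcal/mol in electronic energy between the separate, relaxed molecules of the two sides at PBE0-D3(BJ)/def2-SVP//B3LYP-D3(BJ)/def2-SVP in the gas phase. Beside it stands a reaction energy of -28.2 kcal/mol in electronic energy between the separate, relaxed molecules of the two sides at PBE0-D3(BJ)/def2-TZVP//B3LYP-D3(BJ)/def2-SVP in the gas phase. The fifth entry is a reaction energy of -26.0 kcal/mol in electronic energy between the separate, relaxed molecules of the two sides at M06-2X/def2-TZVP//B3LYP-D3(BJ)/def2-SVP in the gas phase. The list closes with a reaction energy of -25.9 kcal/mol in electronic energy between the separate, relaxed molecules of the two sides at ωB97X-D/def2-TZVP//B3LYP-D3(BJ)/def2-SVP in the gas phase.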